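How far does the barrier of the step below differ from level to level when the geometries stay the same?

The reaction as drawn is `N#C[C:1](/[CH:4]=[CH:9]\[CH:11]=[CH2:6])=[CH:7]/[CH:10]=[CH2:5]>>N#C[C:1]1=[CH:4]/[CH:9]=[CH:11]\[CH2:6][CH2:5]/[CH:10]=[CH:7]\1`. The cyano group sits on C1, an inner carbon of an open chain of eight carbons, joined in the order C6, C11, C9, C4, C1, C7, C10, C5. The neighbours of C1 along that chain are C4 and C7, each bearing one hydrogen. Both ends of the chain, C5 and C6, are methylene ends with no substituent of their own; C5 lies three bonds from C1 along the chain, C6 four. The drawn product joins those two ends: the new bond is C6-C5, and an eight-membered ring results, with the cyano group still on C1. In the drawing, C6-C11, C9-C4, C1-C7 and C10-C5 each drop to a single bond, while C11-C9, C4-C1 and C7-C10 each rise to a double bond.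

As drawn, from left to right, this step is an 8 pi electrocyclic ring closure of an octatetraene. The barrier is counted from the lowest conformer of the tetraene; the reactant end of the computed path is a coiled form of the chain that lies above that conformer, so the small height over that end is not the barrier of the reaction.

The saddle point and the minima on both sides were optimised at B3LYP-D3(BJ)/def2-SVP, and every other level here is a single point on those structures. Which way does each of those levels shift the barrier, and by how much? How high is the barrier at each of them? What reaction energy goes with each? As a convention for all that comes, unless something else is named, barriers are counted from the reactant at its lowest located minimum and given in electronic energy, in the gas phase, at B3LYP-D3(BJ)/def2-SVP.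

The shifts come first, one level at a time. To open, set against B3LYP-D3(BJ)/def2-SVP, B3LYP/6-31G(d)//B3LYP-D3(BJ)/def2-SVP raises the barrier, counted from the reactant at its lowest located minimum, by 2.5 kcal/mol; both barriers are in electronic energy in the gas phase. Next in the same family, set against B3LYP-D3(BJ)/def2-SVP, B3LYP-D3(BJ)/6-31G(d)//B3LYP-D3(BJ)/def2-SVP moves the barrier, counted from the reactant at its lowest located minimum, by 0.8 kcal/mol: the two values count as about the same; both barriers are in electronic energy in the gas phase. A second family of levels opens with the basis set of the geometry: set against B3LYP-D3(BJ)/def2-SVP, PBE0-D3(BJ)/def2-SVP//B3LYP-D3(BJ)/def2-SVP moves the barrier, counted from the reactant at its lowest located minimum, by 0.9 kcal/mol: the two values count as about the same; both barriers are in electronic energy in the gas phase. In that family, with the other basis set, set against B3LYP-D3(BJ)/def2-SVP, PBE0-D3(BJ)/def2-TZVP//B3LYP-D3(BJ)/def2-SVP moves the barrier, counted from the reactant at its lowest located minimum, by 0.4 kcal/mol: the two values count as about the same; both barriers are in electronic energy in the gas phase. The remaining level belongs to a third family: set against B3LYP-D3(BJ)/def2-SVP, ωB97X-D/def2-TZVP//B3LYP-D3(BJ)/def2-SVP raises the barrier, counted from the reactant at its lowest located minimum, by 2.2 kcal/mol; both barriers are in electronic energy in the gas phase.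

Now the heights themselves: keeping the structures of the saddle point and of the minima on both sides as B3LYP-D3(BJ)/def2-SVP gave them, the barrier in electronic energy above the reactant at its lowest located minimum in the gas phase is 12.0 kcal/mol at B3LYP-D3(BJ)/def2-SVP, 14.5 kcal/mol at B3LYP/6-31G(d), 11.2 kcal/mol at B3LYP-D3(BJ)/6-31G(d), 11.1 kcal/mol at PBE0-D3(BJ)/def2-SVP, 11.6 kcal/mol at PBE0-D3(BJ)/def2-TZVP and 14.2 kcal/mol at ωB97X-D/def2-TZVP.

There remains the energy of the whole step, from the open chain to the ring. The geometry's own level gives a -13.3 kcal/mol reaction energy at B3LYP-D3(BJ)/def2-SVP in the gas phase, in electronic energy, between the reactant and the product, each at its lowest located minimum. The two levels of the same family that opened the shifts give a -10.9 kcal/mol reaction energy at B3LYP/6-31G(d)//B3LYP-D3(BJ)/def2-SVP in the gas phase, in electronic energy, between the reactant and the product, each at its lowest located minimum and a -13.5 kcal/mol reaction energy at B3LYP-D3(BJ)/6-31G(d)//B3LYP-D3(BJ)/def2-SVP in the gas phase, in electronic energy, between the reactant and the product, each at its lowest located minimum. The second family gives a -19.0 kcal/mol reaction energy at PBE0-D3(BJ)/def2-SVP//B3LYP-D3(BJ)/def2-SVP in the gas phase, in electronic energy, between the reactant and the product, each at its lowest located minimum and a -16.3 kcal/mol reaction energy at PBE0-D3(BJ)/def2-TZVP//B3LYP-D3(BJ)/def2-SVP in the gas phase, in electronic energy, between the reactant and the product, each at its lowest located minimum. For the remaining level, the calculation has a -16.6 kcal/mol reaction energy at ωB97X-D/def2-TZVP//B3LYP-D3(BJ)/def2-SVP in the gas phase, in electronic energy, between the reactant and the product, each at its lowest located minimum.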